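Question: in the step `C[C:3](/[CH:9]=[CH:8]/c1ccccc1Cl)=[N+:4]=[N-:6]>>C[C:3]1=[CH:9][C@H:8](c2ccccc2Cl)[N:6]=[N:4]1`, how far has the new C8-N6 bond come at the transition state, and how high is the barrier to reach it?

Start with the drawing. On the left stands an open chain. C3 carries a methyl group, the diazo nitrogens N4 and N6, and the vinyl carbons C9 and C8, and C8 carries a hydrogen and an ortho-chlorophenyl ring. As drawn, N4 has a formal positive charge and N6 a formal negative charge. On the right stands a neutral five-membered ring of C3, C9, C8, N6 and N4, which still carries the methyl group on C3 and the aryl ring on C8.

The step drawn here, read from left to right, is a 1,5-electrocyclisation of a vinyldiazo compound to a 3H-pyrazole.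

Comparing the two drawings, one bond forms, C8-N6, and the terminal nitrogen joins the far end of the vinyl unit. No bond is drawn as broken. C8-C9 and C3-N4 drop to single bonds and C9-C3 rises to a double bond, while N4-N6 is drawn double on both sides. Three questions are open. How far has the new bond come at the saddle point? What have the bonds of the chain done by then? Does charge pass between N6 and C8 on the way?

Charges are IAO charges and bond orders are Wiberg bond orders in the IAO basis, at B3LYP-D3(BJ)/def2-SVP.

The optimised transition state has a C8-N6 distance of 2.27 Å at the transition state, and the finished ring has a C8-N6 distance of 1.48 Å at the product end of the path. For the new bond, the calculation finds a C8-N6 bond order of 0.38 at the transition state, and C8-N6 stands at 33% of its change in bond order. Along the chain and the diazo unit, the same structure shows a C8-C9 bond order of 1.34, a C9-C3 bond order of 1.48 and an N4-N6 bond order of 2.14. Along the path the bonds change in one stage. This is an early transition state.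

On the charge question, the ring-closing pair starts out as N6 with a charge of -0.12 e at the reactant end of the path and C8 with a charge of -0.18 e. Next come N6 with a charge of -0.09 e at the transition state and C8 with a charge of -0.19 e.

That leaves the energy of the step. Here the level is ωB97X-D/def2-SVP//B3LYP-D3(BJ)/def2-SVP in the gas phase, energies are told in electronic energy and a barrier is measured from the minimum at the reactant end of the path, save where something else is named. The climb to this transition state comes out as a 24.0 kcal/mol barrier in electronic energy above the minimum at the reactant end of the path at ωB97X-D/def2-SVP//B3LYP-D3(BJ)/def2-SVP in the gas phase. The step closes with a reaction energy of -10.8 kcal/mol in electronic energy between the minima at the two ends of the path at ωB97X-D/def2-SVP//B3LYP-D3(BJ)/def2-SVP in the gas phase.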